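Which bonds have to be made and broken, atom label by atom label, can be read from the drawn reaction: `CC(=O)[N-:8][N+:5](C)=[CH2:1].C[C:3](C=O)=[CH2:2]>>CC(=O)[N:8]1[N:5](C)[CH2:1][C@@:3](C)(C=O)[CH2:2]1`. The step drawn here, read from left to right, is a 1,3-dipolar cycloaddition of an azomethine imine to an alkene.

On the reactant side stand two molecules. The azomethine imine `[CH2:1]=[N+:5](C)[N-:8]C(C)=O` carries a formal negative charge on N8 and a formal positive charge on N5, and its C1-N5 bond is drawn double. The alkene `[CH2:2]=[C:3](C)C=O` has its double bond between C3 and C2. On the product side stands one molecule, `CC(=O)N1C[C@](C)(C=O)CN1C`, with no formal charge on any atom.

Two bonds form. C1-C3 is a new bond between the methylene carbon of the azomethine imine and the substituted carbon of the alkene. N8-C2 is a new bond between the anionic nitrogen and the methylene carbon of the alkene. No bond breaks outright in the drawing: C1-N5 drops to a single bond, and C3-C2 drops to a single bond. The two new bonds close a five-membered ring of N8, N5, C1, C3 and C2.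

N8 bears an acetyl group and N5 a methyl group. C3 bears a methyl group and a formyl group; in the product it is a stereocentre with four different groups, drawn as one configuration.

Geometries, harmonic frequencies and energies are all computed at B3LYP-D3(BJ)/def2-SVP in the gas phase; throughout this class two molecules become one; for both reaction energies the reactant side's energy is taken off the product side's: a difference between the separate, relaxed molecules of the two sides; 298.15 K, every species an ideal gas at 1 atm. For this step the calculation gives a reaction energy of -41.7 kcal/mol in electronic energy and of -23.5 kcal/mol in free energy: its correction is +18.2 kcal/mol. The entropy term alone comes to +14.9 kcal/mol: the product is one molecule where two moved and turned freely, and that motion is now vibration; beside the entropy term stands +3.3 kcal/mol of zero-point energy and thermal enthalpy. Class aside, over 22,021 computed steps in which two molecules become one, none larger than 28 non-hydrogen atoms, +18.1 kcal/mol is the median correction, and from +16.1 kcal/mol to +19.7 kcal/mol lie four in five; for a step whose class is not counted, that gives: electronic reaction energy plus 18.1 kcal/mol, margin 2.0 kcal/mol. That margin comes from the classes counted, most of them cycloadditions, and does not hold for every class: many steps that join two molecules add only about 15 kcal/mol. In this one class 238 steps are counted: median correction +18.7 kcal/mol, four fifths of them between +17.7 kcal/mol and +19.7 kcal/mol; the step told here stands inside that range. The reaction energy in free energy of a further step of this class is estimated by its electronic reaction energy plus 18.7 kcal/mol, the margin being 1.0 kcal/mol, as far as that range reaches from the median; it is the correction's spread that the margin measures: how accurate the reaction energy is at this level is another matter. On this step the coarser rule gives -23.6 kcal/mol against -23.5 kcal/mol computed: 0.1 kcal/mol apart, inside the coarser rule's margin of 2.0 kcal/mol. Worked with the class's median, -41.7 kcal/mol plus 18.7 kcal/mol comes to -23.0 kcal/mol, 0.5 kcal/mol from the computed -23.5 kcal/mol, inside the class's margin of 1.0 kcal/mol; the nearer estimate is the coarser one.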